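A: Start with the ring as drawn, `N[c:7]1[n:5][nH][c:3](O)[cH:6]1`. It has five members. C3 carries the hydroxyl group and is bonded to the ring nitrogen that bears a hydrogen. C7 carries the amino group and is bonded to N5. C6, with its one hydrogen, sits between C3 and C7.

B: And the product?

A: `N[C:7]1=[CH:6][C:3]2(O)N[N:5]12`. C3-N5 forms across the ring, and no bond of the drawing is cut. The five-membered ring is thereby divided into a three-membered ring of C3, N5 and the nitrogen with the hydrogen, and a four-membered ring of C3, C6, C7 and N5. C3 ends up with four single bonds: to oxygen, to two nitrogens and to C6.

B: What would one make of that from the structures alone?

A: The forecaster reasoned that the cost would lie in giving up the delocalization of the flat ring and in building two small fused rings. It thought that the amino and hydroxyl groups would support the flat reactant more than the product, so that they would add to the cost. The forecaster judged that the lone pairs on the hydroxyl oxygen and on N5 would give some help but could not offset the penalty. From that it expected a very costly step with a product lying high above the reactant.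

B: And the shape of the path?

A: The forecaster argued that a product so high in energy should pull the transition state toward itself, so a late one was expected. It pictured the bond formation and the electronic reshuffling as one continuous motion, so a single stage was expected.

B: Then let us walk along it. Conventions, please.

A: On energies, what follows is electronic energy at B3LYP-D3(BJ)/def2-SVP in the gas phase wherever nothing else is named, with each barrier counted from the minimum at the reactant end of the path. On the bonding measures, charges are IAO charges and bond orders are Wiberg bond orders in the IAO basis.

B: Take a point on the reactant side of the stretch and look at the gap between C3 and N5.

A: 26% into the stretch of the path in which the bonds change, the electronic energy at B3LYP-D3(BJ)/def2-SVP in the gas phase stands at 83.5 kcal/mol above the minimum at the reactant end of the path; C3-N5 is 1.88 Å long (bond order 0.35).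

B: Now the same contact and the energy at a point near the middle.

A: 51% into that stretch the energy stands at 84.4 kcal/mol; C3-N5 is 1.75 Å long (bond order 0.57).

B: Where does the top lie between them?

A: The transition state comes at 43% of the stretch of the path in which the bonds change. On its position, the blind forecast that the transition state would be late does not hold: judged by how far the bond changes have come, the transition state is central.

B: Is there any second episode along the way?

A: On the course of the path, the forecast that the path would run in one stage holds: the path has a single stage.

B: How high is the top?

A: The calculation gives a barrier of 84.7 kcal/mol in electronic energy above the minimum at the reactant end of the path at B3LYP-D3(BJ)/def2-SVP in the gas phase. A single-point energy on the same geometries gives a barrier of 80.2 kcal/mol in electronic energy above the minimum at the reactant end of the path at ωB97M-V/def2-TZVP//B3LYP-D3(BJ)/def2-SVP in the gas phase.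

B: And the height set against the estimate?

A: On the height, the blind forecast of 75.0 kcal/mol for the barrier in electronic energy above the minimum at the reactant end of the path at B3LYP-D3(BJ)/def2-SVP in the gas phase came out 9.7 kcal/mol too low.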